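I keep meeting several numbers for the barrier of one saddle point, so which of them is the barrier?

Start with the ring of six reacting atoms in `F[C:9]([CH:4]=[CH2:8])=[CH2:2].Fc1cccc(C[CH:1]=[O:7])c1>>Fc1cccc(C[C@@H:1]2[CH2:2][C:9](F)=[CH:4][CH2:8][O:7]2)c1`: C2, C9, C4, C8, O7 and C1. The atoms C2, C9, C4 and C8 belong to the fluorinated chain, with the fluorine on C9, and C1 and O7 are the carbonyl group of the aldehyde. As drawn, from left to right, this step is a hetero-Diels-Alder reaction of a diene with a heterodienophile. Two bonds form, C2-C1 and C8-O7, so the ring closes. C1-O7 drops to a single bond. C2-C9 and C4-C8 each drop to a single bond, and C9-C4 rises to a double bond. The transition state is endo.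

How high does this saddle point stand? What becomes of that height when the kind of energy changes, and what becomes of it when the method changes?

We need a convention for the height: unless something else is named, an energy here is an electronic energy at ωB97M-V/def2-TZVP on geometries from B3LYP-D3(BJ)/def2-SVP in the gas phase and a barrier is counted from the separated molecules. On that footing, the calculation gives the step a barrier of 22.4 kcal/mol at ωB97M-V/def2-TZVP//B3LYP-D3(BJ)/def2-SVP in the gas phase, in electronic energy, above the separated molecules.

Now change the kind of energy and keep the structures. Zero-point energy enters at the next stage of the accounting, and the step shows a barrier of 24.5 kcal/mol at ωB97M-V/def2-TZVP//B3LYP-D3(BJ)/def2-SVP in the gas phase, in electronic energy with zero-point energy, above the separated molecules. Enthalpy comes next, with a barrier of 23.4 kcal/mol at ωB97M-V/def2-TZVP//B3LYP-D3(BJ)/def2-SVP in the gas phase, in enthalpy, above the separated molecules. Turning to free energy, the step shows a barrier of 38.8 kcal/mol at ωB97M-V/def2-TZVP//B3LYP-D3(BJ)/def2-SVP in the gas phase, in free energy (harmonic, 1 atm), above the separated molecules. With the other standard state, the same saddle point carries a barrier of 36.9 kcal/mol at ωB97M-V/def2-TZVP//B3LYP-D3(BJ)/def2-SVP in the gas phase, in free energy (harmonic, 1 M), above the separated molecules.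

The soft vibrations can be handled another way. The treatment of low modes after Grimme gives each vibration an entropy between that of a harmonic oscillator and that of a free rotor, closer to the rotor the softer the vibration, while zero-point energy and enthalpy stay harmonic. With that treatment, the step shows a barrier of 39.1 kcal/mol at ωB97M-V/def2-TZVP//B3LYP-D3(BJ)/def2-SVP in the gas phase, in free energy (low modes after Grimme, 1 atm), above the separated molecules. Changing the standard state as well, we arrive at a barrier of 37.2 kcal/mol at ωB97M-V/def2-TZVP//B3LYP-D3(BJ)/def2-SVP in the gas phase, in free energy (low modes after Grimme, 1 M), above the separated molecules.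

The method of calculation is a separate matter, so return to the bare electronic energy. Level after level on the same structures (the saddle point and the minima on both sides, from B3LYP-D3(BJ)/def2-SVP), the barrier in electronic energy above the separated molecules in the gas phase reads 16.3 kcal/mol at B3LYP-D3(BJ)/def2-SVP, 21.1 kcal/mol at B3LYP-D3(BJ)/def2-TZVP, 21.3 kcal/mol at M06-2X/6-311+G(d,p), 23.7 kcal/mol at ωB97X-D/def2-TZVP and 22.4 kcal/mol at ωB97M-V/def2-TZVP. Each of these can be set beside the method that produced the geometry. For the first comparison, set against B3LYP-D3(BJ)/def2-SVP, B3LYP-D3(BJ)/def2-TZVP//B3LYP-D3(BJ)/def2-SVP raises the barrier, counted from the separated molecules, by 4.8 kcal/mol; both barriers are in electronic energy in the gas phase. For the second, set against B3LYP-D3(BJ)/def2-SVP, M06-2X/6-311+G(d,p)//B3LYP-D3(BJ)/def2-SVP raises the barrier, counted from the separated molecules, by 5.0 kcal/mol; both barriers are in electronic energy in the gas phase. For the third, set against B3LYP-D3(BJ)/def2-SVP, ωB97X-D/def2-TZVP//B3LYP-D3(BJ)/def2-SVP raises the barrier, counted from the separated molecules, by 7.4 kcal/mol; both barriers are in electronic energy in the gas phase.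

So where does the step lead? The path ends in the ring `FC1=CCO[C@H](Cc2cccc(F)c2)C1`. The step has a reaction energy of -21.7 kcal/mol at B3LYP-D3(BJ)/def2-SVP in the gas phase, in electronic energy, between the minima at the two ends of the path. It has a reaction energy of -24.4 kcal/mol at ωB97M-V/def2-TZVP//B3LYP-D3(BJ)/def2-SVP in the gas phase, in electronic energy, between the minima at the two ends of the path.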